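Look first at what sits on the reacting atoms. The starting material is `C[Si](C)(C)/[CH:5]=[CH:4]\[CH:9]=[CH:6]/[CH:1]=[CH2:2]`, an open chain of six carbons with three double bonds, and the product is `C[Si](C)(C)[C@@H:5]1[CH2:2][CH:1]=[CH:6][CH:9]=[CH:4]1`. One end of the chain, C2, is a plain methylene end. The other end, C5, carries one hydrogen and the trimethylsilyl group. Between them lie C1, C6, C9 and C4, each with a single hydrogen and nothing else.

Which bonds must change? C2-C5 forms, and so a ring closes; the drawn product has a ring of six carbons. C2-C1 drops to a single bond, C6-C9 drops to a single bond, and C4-C5 drops to a single bond. C1-C6 rises to a double bond, and C9-C4 rises to a double bond. C5 ends up with four different neighbours, still bearing the silyl group.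

What would you say about this step with the drawings alone? A forecaster tried just that. The forecaster reasoned that no bond breaks and that the one new bond forms while the double bonds shift along with it, so the path should run in one continuous stage with no pause on the way. It reasoned that the energy released by the new bond should come largely behind the saddle point, so the transition state was expected to be early. The forecaster thought that the silyl group should make the barrier somewhat smaller than that of the unsubstituted chain, and it guessed a height on that basis.

Now walk along the path with me. Two conventions come in here: energies are given in electronic energy at B3LYP-D3(BJ)/def2-SVP in the gas phase, unless something else is named, and a barrier is counted from the minimum at the reactant end of the path; and the bond orders are of Wiberg's kind, in the IAO basis.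

Keep your eye on the two chain ends, C2 and C5, and ask how close they stand on the way up: 27% into the stretch of the path in which the bonds change, the electronic energy at B3LYP-D3(BJ)/def2-SVP in the gas phase stands at 17.6 kcal/mol above the minimum at the reactant end of the path; C2-C5 is 2.54 Å long (bond order 0.19).

How high is the top? The climb comes out as a 19.7 kcal/mol barrier in electronic energy above the minimum at the reactant end of the path at B3LYP-D3(BJ)/def2-SVP in the gas phase. A single-point energy on the same geometries yields a 22.8 kcal/mol barrier in electronic energy above the minimum at the reactant end of the path at ωB97M-V/def2-TZVP//B3LYP-D3(BJ)/def2-SVP in the gas phase. On the height, the blind forecast of 27.0 kcal/mol for the barrier in electronic energy above the minimum at the reactant end of the path at B3LYP-D3(BJ)/def2-SVP in the gas phase came out 7.3 kcal/mol too high.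

Where on the path does that top stand? In the calculation the transition state lies at 42% of the stretch of the path in which the bonds change. As for its position, the blind forecast that the transition state would be early holds: judged by how far the bond changes have come, the transition state is early.

Is there any pause on the way across? The forecast that the path would run in one stage holds: the path runs in one stage.

Now go on toward the product end and look at the same pair of atoms once again, this time asking what the ring-closing contact looks like there: 95% into the stretch of the path in which the bonds change, the electronic energy at B3LYP-D3(BJ)/def2-SVP in the gas phase stands at 10.4 kcal/mol below the minimum at the reactant end of the path; C2-C5 is 1.73 Å long (bond order 0.93).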